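In `O=[C:8](O)[OH:6].C/[CH:1]=[CH:5]\O>>C[C@H:1]([C:8](=O)O)[CH:5](O)[OH:6]`, what becomes of C1-C8, C5-O6, C8-O6 and C5-C1, and what barrier do I allow for on a step like it?

Sorted by what happens to the bonds, this step stands with steps that start from two molecules, from a public data set, recomputed alike, in which likewise a carbon-carbon bond forms, a carbon-oxygen bond forms, a carbon-oxygen bond breaks and a carbon-carbon double bond becomes a single bond. Membership goes by the changing bonds and by which of them share an atom, not by what else the molecules bear; the largest member has 10 non-hydrogen atoms.

Take the two molecules in turn. The first is carbonic acid: C8 carries a doubly bonded oxygen and two hydroxyl groups, and O6 is the oxygen of one of those hydroxyl groups. The second is an enol: C1 and C5 are joined by the double bond, C1 bears a methyl group and a hydrogen, and C5 bears a hydroxyl group and a hydrogen. Now the bonds. Two bonds form, C1-C8 and C5-O6. One bond breaks, C8-O6. C5-C1 drops to a single bond. At the saddle point C1, C8, O6 and C5 form a ring of four atoms. In the product C8 is the carbon of a carboxylic acid group on C1, which also bears the methyl group, a hydrogen and C5 and is a stereocentre as drawn; C5 bears two hydroxyl groups, O6 among them, and a hydrogen.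

Barriers from the separated molecules, in electronic energy, in the gas phase, on geometries optimised at B3LYP-D3(BJ)/def2-SVP. 55.2 kcal/mol at M06-2X/def2-TZVP, 52.3 kcal/mol at ωB97M-V/def2-TZVP: this step's barrier moves by -2.9 kcal/mol between the two. The class's own record, 179 steps computed alike: a median move of -2.8 kcal/mol, eight of ten from -4.1 kcal/mol to -1.7 kcal/mol: this step lies inside that span. For a next step computed alike expect the barrier at ωB97M-V/def2-TZVP within 1.3 kcal/mol of its barrier at M06-2X/def2-TZVP plus the class's median: it held in eight of ten or more of these steps. With nothing added this step's barrier at M06-2X/def2-TZVP lies 2.9 kcal/mol from the one at ωB97M-V/def2-TZVP; the class's median brings it to 52.4 kcal/mol, which is 0.1 kcal/mol off: within the allowance. The 179 steps counted include this step.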